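On the board we have `N[CH:11]=[CH2:1].[H]/N=[CH:2]\C(=C)C=O>>[H]/N=[C:2](/C(=C)C=O)[CH:11](N)[CH3:1]`, which we call the first reaction, and `C/[CH:7]=[CH:12]/O.C[CH2:4][CH:10]=O>>C[CH:7]([CH:12](O)[CH:10]=O)[CH2:4]C`, which we call the second reaction. Between the vinylamine that takes up a carbon-hydrogen bond of an imine and the enol that takes up a carbon-carbon bond of propanal, which reaction has the higher barrier, in electronic energy and in free energy, and by how much does the gap between the two change from the one kind of energy to the other?

Let us take the left side of the first reaction slowly. Two molecules stand there. One is vinylamine: two carbons joined by a double bond, with an amino group on one of them. The labels tell us which is which: C11 carries the amino group and one hydrogen, and C1 is the methylene end. The other molecule is an open, branched chain of six heavy atoms. Its imine carbon, C2, carries the hydrogen H2 and is double-bonded to a nitrogen that bears a hydrogen of its own. The remaining bond of C2 runs to a carbon that holds a methylene group through a double bond and an aldehyde group through a single bond. So this one small molecule is an imine, an alkene and an aldehyde at once, with three double bonds to its name.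

Now we trace the labels across the arrow. H2 moves from C2 to C1: C2-H2 breaks and C1-H2 forms. C11-C2 forms, and that bond joins the two molecules into one. C11-C1 drops to a single bond. In the calculation the four atoms C1, C11, C2 and H2 form a ring of four atoms at the transition state. What stands on the right that stood nowhere on the left? C1 is now the carbon of a methyl group. C11 is a saturated carbon holding the amino group, a hydrogen, that methyl group and C2. C2 carries a carbon in the place where H2 stood, and it keeps its double bond to nitrogen. The methylene group and the aldehyde group of the branched molecule stand in the product as they stood in the reactant. Read as a whole, a carbon-hydrogen bond of the imine is laid across the double bond of vinylamine, the hydrogen going to the methylene end and the imine carbon going to the carbon with the amino group.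

The second reaction also opens with two molecules, and neither carries nitrogen. One is an enol, a chain of three carbons with a double bond and a hydroxyl group. C12 bears the hydroxyl group, C7 bears the methyl group, and the double bond joins the two. The other molecule is propanal: a methyl group, then the methylene carbon C4, then the aldehyde carbon C10, which holds its oxygen and one hydrogen. Across the arrow, C4-C10 breaks. C12-C10 forms and C7-C4 forms. C12-C7 drops to a single bond. The reacting atoms here are four carbons, C7, C12, C10 and C4, and at the transition state they form a ring of four atoms. On the right, C12 holds the hydroxyl group, a hydrogen, the aldehyde group and C7. C7 holds a hydrogen, its methyl group, C12 and an ethyl group made of C4 and the methyl group that C4 brought along. Every hydrogen of both molecules keeps the atom it started on. Read as a whole, a carbon-carbon single bond of propanal is laid across the double bond of the enol, and the product is a branched open chain.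

Now the two drawings side by side. Each takes a single bond and lays its two ends on the two carbons of a double bond. In each, two bonds form, one bond breaks and one double bond drops to a single bond. Each runs from two molecules to one, and no ring stands in any drawn molecule. Now we count bonds to hydrogen on the left of each arrow: five in vinylamine and five in the imine, six in the enol and six in propanal. Each product keeps the count of its two molecules. The bond that breaks holds a carbon and a hydrogen in the first reaction and two carbons in the second reaction. Other contrasts stand in plain view: an amino group on the double bond in the first reaction, a hydroxyl group and a methyl group on the double bond in the second reaction, three double bonds in the imine and one in propanal.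

For the pair on the board, in the first reaction a hydrogen is among the atoms whose bonds form or break, in the second reaction none is; both start from two molecules and end as one; the two are paired because their electronic barriers lie within 5.0 kcal/mol, their heavy atoms within three, they share no molecule and are not of one class.

Both drawings now go to the calculation. All barriers here stand at ωB97M-V/def2-TZVP on geometries from B3LYP-D3(BJ)/def2-SVP in the gas phase; each barrier is counted from the separated molecules. Temperature 298.15 K; zero-point and thermal terms from a frequency calculation at B3LYP-D3(BJ)/def2-SVP. From electronic energy to free energy, the first reaction's barrier in kcal/mol reads 74.0 (electronic energy), 72.4 (zero-point energy added), 71.8 (enthalpy), 84.4 (free energy, harmonic, 1 atm), 82.9 (free energy, low modes after Grimme, 1 M). The second reaction's barrier in kcal/mol: electronic energy 70.3; with zero-point energy 70.3; enthalpy 69.6; free energy (harmonic, 1 atm) 83.1; free energy (low modes after Grimme, 1 M) 81.4.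

On both drawings two molecules stand left of the arrow and one stands right of it. At 298.15 K a move of the standard state from 1 atm to 1 M takes 1.9 kcal/mol (RT ln 24.46) off both free-energy barriers: two molecules become one saddle point in each reaction. What is left of the last step once the standard state is set aside, +0.4 in the first reaction and +0.2 kcal/mol in the second, is the low modes' treatment after Grimme.

The first reaction's barrier is the higher in both: by 3.7 kcal/mol in electronic energy and by 1.5 kcal/mol in free energy (low modes after Grimme, 1 M), a gap narrower by 2.2 kcal/mol. Zero-point energy changes the first reaction's barrier less the second's by -1.6, the step to enthalpy by +0.1, the step to free energy by -0.9 and the last step by +0.2 kcal/mol: -2.2 kcal/mol in all, from +3.7 kcal/mol in electronic energy to +1.5 kcal/mol in free energy (low modes after Grimme, 1 M); a plus raises the first reaction's barrier against the second's. No other step moves the gap as far as zero-point energy does; in 57 of every 100 pairs of this kind (a hydrogen at the changing bonds in one reaction alone; both from two molecules to one) drawn as this one is, computed alike, in which one step leads at all, the same step leads. With zero-point energy the first reaction's barrier changes by -1.6 and the second reaction's by 0.0 kcal/mol: the lower step, by 1.6 kcal/mol, is the first reaction's.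

C2-H2 is the bond that joins the imine carbon to its hydrogen, at the end of the imine next to the carbon holding the methylene and aldehyde groups. The first reaction has ten modes above 2,500 cm-1 in the two separate molecules and nine at the saddle point; the second has twelve and twelve; in both the first count equals the number of bonds to hydrogen atoms; C2-H2, the one bond to hydrogen that breaks in the first reaction, stands beside one such mode that is missing at its saddle point; the second reaction has no bond to hydrogen that breaks and keeps every such mode.

On the board the bonds to hydrogen get one colour and everything else another: the modes above 2,500 cm-1 move the first reaction's barrier by -4.5 and the second's by +0.1 kcal/mol: the first reaction's part is the lower by 4.6 kcal/mol; all other modes together move the first's by +2.9 and the second's by -0.1 kcal/mol.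

Our pair puts the imine hydrogen between two carbons in one drawing and four carbons at the changing bonds in the other, and the zero-point step is the lower where a hydrogen is among the atoms whose bonds form or break, as in 67 of 100 pairs of this kind; here every pair of the kind is counted, whichever step leads, and only the two zero-point steps are compared. The modes above 2,500 cm-1 are the stretches of the bonds to hydrogen; in the first reaction the hydrogen whose bond breaks has no such stretch at the saddle point, and that stretch's zero-point energy comes off the barrier; the modes above 2,500 cm-1 put 4.6 kcal/mol between the two zero-point steps, and all other modes together take back 3.0 kcal/mol of it.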